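`CC(C)O[C@H:2]1[CH2:8][C:1](c2ccccc2)=[N:9]1`

Two groups stand on the ring of this case: an isopropoxy group on C2, held through its oxygen, and a phenyl group on C1. The ring has four atoms, C1, N9, C2 and C8, and C8, which lies between the two substituted carbons, is a methylene carbon with no group of its own. In the reactant C1 is joined to N9 by a double bond, while N9-C2, C2-C8 and C8-C1 are drawn as single bonds. C2 carries a hydrogen, the oxygen, N9 and C8, and it is drawn as a stereocentre. The step is drawn as `CC(C)O[C@H:2]1[CH2:8][C:1](c2ccccc2)=[N:9]1>>CC(C)O/[CH:2]=[N:9]/[C:1](c1ccccc1)=[CH2:8]`.

Read across the arrow, the ring is gone. C8-C2 breaks, and this is the one bond lost outright; no new bond forms between atoms that were unconnected, and the other three changes are changes of order. C8-C1 rises to a double bond, so C8 becomes a methylene end on the carbon that keeps the phenyl group. N9-C2 rises to a double bond, so the isopropoxy group now sits on a carbon with one hydrogen and a double bond to nitrogen, and the stereocentre of the reactant is gone. C1-N9 drops to a single bond. The open chain thus runs C2, N9, C1, C8, with a double bond at each end and a single bond in the middle. The phenyl and isopropoxy groups stay where they were, and none of their own bonds changes. What remains to ask is the height of the saddle point that links the ring to the open chain.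

No structure was relaxed in a solvent: each number there rests on single points at the gas-phase geometries and is set against the gas phase; energies are electronic, at B3LYP-D3(BJ)/def2-SVP, the barrier counted from the minimum at the reactant end of the path; 0.5 kcal/mol or less counts as about the same. In the calculation the opening of the ring has a barrier of 20.2 kcal/mol in the gas phase. Acetonitrile raises the barrier by 1.1 kcal/mol in the conductor-like model and raises it by 1.5 kcal/mol in SMD. Toluene raises the barrier by 0.5 kcal/mol in the conductor-like model and raises it by 0.9 kcal/mol in SMD: the first counts as about the same as in the gas phase. In the conductor-like model the barrier comes out 0.6 kcal/mol higher in acetonitrile than in toluene. Charges are IAO charges. The labelled atoms are the four ring atoms of the reactant as drawn, C1, C2, C8 and N9, and at them C8-C2 breaks, C8-C1 rises to a double bond, N9-C2 rises to a double bond and C1-N9 drops to a single bond. At the transition state the labelled atoms bear 0.13 e more charge, signs aside, than at the reactant end of the path. In every 100 steps computed alike whose labelled atoms bear over 0.10 e more charge, signs aside, at the transition state, acetonitrile in the conductor-like model lowers the barrier in 62, raises it in 17 and leaves it about the same in 21: this step belongs to the 17 with the higher barrier; in SMD acetonitrile raises this step's barrier.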